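The forecaster saw two drawn molecules, the ring that they give, the bonds that change and the endo shape of the approach. It saw no energy, no length and no bond order. The reaction is `C/[N+:5]([CH2-:7])=[CH:1]\C#N.C[Se][CH:4]=[CH2:6]>>C[Se][C@@H:4]1[C@H:1](C#N)[N:5](C)[CH2:7][CH2:6]1`. To name the two molecules, partner A is `[CH2-:7]/[N+:5](C)=[CH:1]/C#N`, which bears C1, N5 and C7, and partner B is `[CH2:6]=[CH:4][Se]C`, which bears C4 and C6. C1 carries the cyano group, N5 a methyl group, and C7 is a methylene end with the formal negative charge. In the other molecule the methylseleno group stands on C4, and C6 is a methylene end. C1-C4 forms and C7-C6 forms, so a five-membered ring closes.

How high would the barrier be? The forecaster reasoned that the cyano group draws electron density away from C1 and that C7 is then the richer end of its molecule. It reasoned that selenium pushes density toward C6. The forecaster concluded that the two richer ends would be joined to each other, and that the two substituted ends would be joined likewise. It therefore expected no strong pull between the termini, and it expected the reactive three-atom unit to keep the climb within bounds all the same.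

How long would the two new bonds be at the saddle point? The forecaster thought that C7-C6 would be the closer contact, since neither carbon bears a substituent. C1-C4 was expected to stay further apart, since the forecaster judged C1 to be the weaker nucleophilic end.

Where on the path would the saddle point lie? The forecaster assumed a strong release of energy on ring closure. It expected a saddle point like the separated molecules.

Now to the geometry of the optimised saddle point. Between the two substituted carbons it has a C1-C4 distance of 2.58 Å at the transition state; the forecast of 2.48 Å for C1-C4 is 0.10 Å shorter than the calculated value and counts as a hit. Between the two methylene ends the structure shows a C7-C6 distance of 2.24 Å. On this second contact, the forecast of 2.18 Å for C7-C6 is 0.06 Å shorter than the calculated value and counts as a hit.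

The energies need a convention: what follows is electronic energy at ωB97M-V/def2-TZVP on geometries from B3LYP-D3(BJ)/def2-SVP in the gas phase wherever nothing else is named, with each barrier counted from the separated molecules. The transition state computed for this step is the endo one. The ring closure comes with a -63.5 kcal/mol reaction energy in electronic energy between the separate, relaxed molecules of the two sides at ωB97M-V/def2-TZVP//B3LYP-D3(BJ)/def2-SVP in the gas phase. For the climb the calculation gives a barrier of 3.1 kcal/mol in electronic energy above the separated molecules at ωB97M-V/def2-TZVP//B3LYP-D3(BJ)/def2-SVP in the gas phase. The blind forecast of 11.5 kcal/mol for the barrier in electronic energy above the separated molecules at ωB97M-V/def2-TZVP//B3LYP-D3(BJ)/def2-SVP in the gas phase lies 8.4 kcal/mol over the calculated value.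

What remains is how far the bonds have come at the saddle point. For this question, the charges are IAO charges and the bond orders are of Wiberg's kind, in the IAO basis, at B3LYP-D3(BJ)/def2-SVP. Of the contact between the substituted carbons, C1-C4 stands at 25% of its change in bond order at the transition state, and C7-C6 stands at 35% of its change in bond order. Over both, on average the two forming bonds stand at 30% of their change in bond order. As to the place of the saddle point on the path, the blind forecast that the transition state would be early holds: the saddle point is early.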